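What is the barrier of this step in two kinds of calculation on one set of geometries, does it go with its class, and what is to be allowed for on a next step of that class? Read from the structures as drawn, `CC(=O)[N-:5]/[N+:1](C)=[N:4]/C.COC[CH:3]=[CH2:7]>>COC[C@H:3]1[N:4](C)[N:1](C)[N:5](C(C)=O)[CH2:7]1` places an acetyl group on N5, a methyl group on each of N1 and N4, a methoxymethyl group on C3 and two hydrogens on C7. As drawn, from left to right, this step is a 1,3-dipolar cycloaddition of an azimine to an alkene. The azimine is an open chain of three nitrogens, with N1 in the centre. N1 carries the formal positive charge and N5 the formal negative charge, and N5 is bonded to the carbonyl carbon of the acetyl group. N4 is joined to N1 by the drawn double bond, and N4 and N5 are the ends of the chain. The alkene has a terminal double bond between C3 and C7: C3 carries one hydrogen and the methoxymethyl group, and C7 is the methylene end. Two bonds form in this step. N4-C3 closes between the methyl-bearing end of the chain and the substituted alkene carbon, and N5-C7 closes between the acetyl-bearing end and the methylene end. N4-N1 drops to a single bond, and C3-C7 drops to a single bond. What is new in the product is a five-membered ring holding all three nitrogens and both alkene carbons, with no formal charge left on N1 or N5. C3 is now a stereocentre that bears hydrogen, the methoxymethyl group, N4 and C7. The saddle point of the step has the exo shape. Gas phase, electronic energies, barriers from the separated molecules; the geometries come from B3LYP-D3(BJ)/def2-SVP. -10.9 kcal/mol: by so much this step's barrier moves from B3LYP/def2-SVP, 14.2 kcal/mol, to B3LYP-D3(BJ)/def2-SVP, 3.3 kcal/mol. Among the 154 steps of its class computed alike the median move is -10.3 kcal/mol; between -11.6 kcal/mol and -8.5 kcal/mol lie eight of ten: this step lies inside that span. A next step of this class computed alike: its barrier at B3LYP/def2-SVP plus the class's median, give or take 1.8 kcal/mol, is what to expect at B3LYP-D3(BJ)/def2-SVP: it held in eight of ten or more of these steps. This step's own sum, 3.9 kcal/mol, misses its barrier at B3LYP-D3(BJ)/def2-SVP by 0.6 kcal/mol: within the allowance. With the geometries unchanged, a better level, ωB97M-V/def2-TZVP, gives this step a barrier of 11.5 kcal/mol.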